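`FC(F)(F)[C:9]([CH:2]=[C:5]=[O:4])=[O:8].C[C:1]#[CH:10]>>C[c:1]1[o:8][c:9](C(F)(F)F)[cH:2][c:5](=[O:4])[cH:10]1`

`FC(F)(F)[C:9]([CH:2]=[C:5]=[O:4])=[O:8].CS[C:1]#[CH:10]>>CS[c:1]1[o:8][c:9](C(F)(F)F)[cH:2][c:5](=[O:4])[cH:10]1`

The pair shown is made of two reactions of a single class: from left to right as drawn, a [4+2] cycloaddition of an alpha-oxoketene with an alkyne to a 4H-pyran-4-one each time.

One group is changed between the two: the methyl member has a methyl group where the methylthio member has a methylthio group, attached through its sulfur. On the left-hand side of each reaction stand two molecules. The first is the alpha-oxoketene `FC(F)(F)[C:9]([CH:2]=[C:5]=[O:4])=[O:8]`: C5 is double-bonded to O4 and to C2, C2 is bonded to C9, and C9 is a ketone carbon bearing O8 and a trifluoromethyl group. The second is a terminal alkyne, with C1 triple-bonded to C10. On the right-hand side of each stands one molecule built on a six-membered ring. That ring runs through O8, C1, C10, C5, C2 and C9, and O4 stands outside it on C5. The right-hand side has two new bonds, O8-C1 and C5-C10. No pair of bonded atoms on the left comes apart. O8-C9 drops to a single bond, and so does C2-C5. C1-C10, triple on the left, is double on the right. C9-C2 rises to a double bond. The changed group stands directly on C1, an atom whose bonds change: on the left on the alkyne carbon, on the right on the ring carbon between O8 and C10.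

Neither the kind of energy nor the medium changes: each number is an electronic reaction energy in the gas phase; lower means further towards the negative; at 1.0 kcal/mol or less apart, two reaction energies are too close to call; the four numbers rest on the structures optimised at B3LYP-D3(BJ)/def2-SVP; both reaction energies are defined alike: the difference between the separate, relaxed molecules of the two sides, with the left-hand side subtracted.

At M06-2X/def2-TZVP the reaction energy of the methyl member is -58.4 kcal/mol and that of the methylthio member -56.8 kcal/mol: the methyl member is lower in reaction energy by 1.6 kcal/mol.

For the reaction energy at ωB97M-V/def2-TZVP the calculation returns -58.6 kcal/mol for the methyl member and -57.1 kcal/mol for the methylthio member; the methyl member's reaction energy is the lower of the two, by 1.5 kcal/mol.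

The difference, the methylthio member's reaction energy less the methyl member's, is itself a reaction energy: that of a formal exchange, the methylthio member's reaction run forwards and the methyl member's run backwards.

As the level changes, the methyl member's reaction energy shifts by -0.2 kcal/mol, the methylthio member's by -0.3 kcal/mol; that takes the difference from +1.6 kcal/mol to +1.5 kcal/mol: a change of 0.1 kcal/mol.

From 229 reactions of this class 333 pairs were formed and counted: by size, reaction energies shift by 0.5 kcal/mol in the median and differences change by 0.3 kcal/mol; eight in ten differences change by no more than 0.6 kcal/mol; a lower member is named at M06-2X/def2-TZVP in 214 pairs; at ωB97M-V/def2-TZVP that member stays lower in 202, gives way in none, and the call is too close in 12; this pair was itself counted.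

If a further pair from the class is to be judged, the difference at M06-2X/def2-TZVP serves as the estimate at ωB97M-V/def2-TZVP, to within 0.6 kcal/mol eight times out of ten; in 202 of the 214 ranked pairs the lower member stays the same; single reaction energies are shifted more, but less than twice as much: 0.5 kcal/mol against 0.3 kcal/mol in the median; agreement between the two settings is counted; the accuracy of either level is a separate matter.

This pair's own difference changes by 0.1 kcal/mol between the two settings, within the rule's 0.6 kcal/mol; and the methyl member keeps the lower reaction energy from M06-2X/def2-TZVP to ωB97M-V/def2-TZVP.

How often such an estimate holds was counted on some computed cases of the class; for further cases it may hold less often.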